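`C=[CH:9][CH:7](N)[CH:6]=O`

Question: what does replacing the hydrogen on C7 by an amino group do to the barrier of this fragmentation, and to its transition state?

The two reactants are `C=[CH:9][CH:7](N)[CH:6]=O` and `C=[CH:9][CH2:7][CH:6]=O`. In both, C7 carries the aldehyde carbon C6 on one side and the alkene carbon C9 on the other, and C9 bears the hydrogen H9. Set beside the products, C6-H9 forms, C9-H9 breaks and C7-C6 breaks, while C7-C9 rises to a double bond. The products are formaldehyde, `C=O`, and an allene: `C=[C:9]=[CH:7]N` for the amino member, `C=[C:9]=[CH2:7]` for the hydrogen member. At the transition state the reacting atoms form a ring of four atoms. The varied group sits directly on C7, an atom that gives up one bond and is a partner in the bond that gains double-bond character.

From the structures alone, the forecaster reasoned that the transition state would be polarised, with H9 shifting toward C6 with partial hydride character. It reasoned that C7 would sit on the electron-poor side of the developing system. The lone pair of the amino group was expected to stabilise that position, and the forecaster thought it would weaken C7-C6 already in the reactant. The forecaster argued that the amino group would conjugate with the forming allene as well. It judged that all of these effects should act in one direction, with nothing working against them. The forecaster expected the amino member to have the lower barrier, by a clear margin.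

As a convention, what follows is electronic energy at B3LYP-D3/TZVP in the gas phase wherever nothing else is named, with each barrier counted from the reactant as the data set optimised it on its own. The energies are the RGD1 data set's own, at B3LYP-D3/TZVP; the set assigned each saddle point to its reaction with a trained classifier and reports no path followed from any of them at a DFT level; bond orders and charges are ours, at B3LYP-D3(BJ)/def2-SVP on the data set's geometries. On which member comes out where: the blind forecast that the amino member would have the lower barrier holds: the barrier in electronic energy at B3LYP-D3/TZVP in the gas phase (above the reactant as the data set optimised it on its own) for the hydrogen member, 85.9 kcal/mol, is higher than that for the amino member, 83.8 kcal/mol. The calculation finds that the barrier in electronic energy at B3LYP-D3/TZVP in the gas phase (above the reactant as the data set optimised it on its own) of the amino member lies 2.1 kcal/mol below that of the hydrogen member. The blind forecast of 8.0 kcal/mol for the gap by which the amino member would lie below the other, both barriers taken in electronic energy at B3LYP-D3/TZVP in the gas phase (above the reactant as the data set optimised it on its own), came out 5.9 kcal/mol too large.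

Now the two transition states. Throughout, by bond order is meant the Wiberg bond order in the IAO basis, at B3LYP-D3(BJ)/def2-SVP on the data set's geometries. The amino group stands on C7. The bond to ask about is C7-C6, set against the two bonds to H9. For the amino compound, at the transition state of the amino member, C7-C6 is less advanced than C9-H9, and C6-H9 is further along than C7-C6 at the transition state of the amino member. For the parent compound, at the transition state of the hydrogen member, C7-C6 is less advanced than C9-H9, and at the transition state of the hydrogen member, C6-H9 is further along than C7-C6. Setting the two saddle points side by side, the two members are about the same in the mean share of their change in bond order that the three forming and breaking bonds have made, the share of its change in bond order that C6-H9 has made, the share of its change in bond order that C9-H9 has made, the share of its change in bond order that C7-C6 has made and the synchronicity, all at the transition state.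

There remains the product side, where the amino group stands on the allene. For the energy of the whole step, the reaction energy in electronic energy at B3LYP-D3/TZVP in the gas phase (between the molecules of the two sides, each as the data set optimised it on its own) for the amino member, 36.1 kcal/mol, is lower than that for the hydrogen member, 37.3 kcal/mol.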